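Student: Which bonds are made and broken in `CC1=N[NH:7][CH2:8][C:6](C)=C1>>[H]/[C-:8]=[NH+:7]/N=C(C)\C=[CH:6]\C`?

Tutor: C6-H8 has to form, while C8-H8 and C8-C6 have to break. The steps classed with this one are steps that start from one molecule, taken from two public data sets and computed anew; they share one pattern of bonds with it: a carbon-hydrogen bond forms, a carbon-carbon bond breaks, a carbon-hydrogen bond breaks and a carbon-nitrogen single bond becomes a double bond. The class takes in which changing bonds share an atom and leaves out all else in a structure; in size the members go up to 10 non-hydrogen atoms.

The reactant is a six-membered ring of four carbons and two adjacent nitrogens. N7 carries one hydrogen and is joined to C8 and to the second ring nitrogen, which is double-bonded to a ring carbon bearing a methyl group. C8 is a methylene carbon: it carries H8 and one further hydrogen, and it links N7 to C6. C6 carries a methyl group and no hydrogen, and a double bond joins it to the one ring carbon that bears a single hydrogen. H8 passes from C8 to its neighbour C6. At the saddle point, three of the four named atoms form a ring and the other labelled atom lies outside it. The product is an open chain. C6 now bears the former H8 beside its methyl group. C8 stands at the end of the chain with one hydrogen and a formal negative charge, C8-N7 rises to a double bond, and N7 bears a hydrogen and a formal positive charge.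

Both barriers are electronic energies in the gas phase, counted from the minimum at the reactant end of the path, on geometries from B3LYP-D3(BJ)/def2-SVP. The barrier of this step: 83.7 kcal/mol at B3LYP/def2-SVP; 84.0 kcal/mol at B3LYP-D3(BJ)/def2-SVP; the move, +0.3 kcal/mol. Among the 94 steps of its class computed alike the median move is 0.0 kcal/mol; between -0.5 kcal/mol and +0.4 kcal/mol lie eight of ten: this step lies inside that span. The class's median move is small, 0.0 kcal/mol, so it is the allowance that counts; take the barrier at B3LYP/def2-SVP of a next step computed alike and add the median of its class; the barrier at B3LYP-D3(BJ)/def2-SVP should lie within 0.5 kcal/mol of that: it held in eight of ten or more of these steps. Two distances for this step: 0.3 kcal/mol between its barriers at B3LYP/def2-SVP and at B3LYP-D3(BJ)/def2-SVP as they stand, 0.3 kcal/mol once the median is added (83.7 kcal/mol): the latter is within the allowance. This step is one of the 94 steps counted.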